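Start with what you can see at the reacting atoms: one methyl group on each carbon of the triple bond, and on boron a hydrogen and two ethoxy groups. Here is the reaction as drawn: `C[C:3]#[C:5]C.CCO[BH:2]OCC>>CCO[B:2](OCC)/[C:3](C)=[CH:5]/C`.

The step drawn here, read from left to right, is a hydroboration of an alkyne by a free monomeric borane, boron and hydrogen adding to one side over four centres.

What is each molecule? On the left you have an alkyne, with C3 and C5 joined by the triple bond, and diethoxyborane, a single boron atom, B2, that holds H2 and two oxygens. On the right stands one molecule, an alkene with the diethoxyboryl group on C3. Which bonds are new on the product side? Two of them: C3-B2 and C5-H2. Which bond is gone? That is B2-H2, and H2 passes from boron to C5. The C3-C5 link, a triple bond on the left, is a double bond on the right. The two alkyne carbons are alike as drawn, and the product tells them apart: C3 carries boron and a methyl group, C5 carries the former H2 and a methyl group. Across the double bond, the two methyl groups stand cis to each other. Boron in the product has three neighbours: C3 and two oxygens.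

Both levels are run on one set of geometries, from B3LYP-D3(BJ)/def2-SVP; by reaction energy is meant the difference between the separate, relaxed molecules of the two sides; all energies are electronic energies in the gas phase. For this step the calculation gives a reaction energy of -43.0 kcal/mol at B3LYP-D3(BJ)/def2-SVP and of -40.1 kcal/mol at ωB97M-V/def2-TZVP, a shift of +2.9 kcal/mol. Within the class, over 104 counted steps, the median shift is +3.6 kcal/mol and eight of ten fall between +2.8 kcal/mol and +4.4 kcal/mol; among those counted, this step lies inside that span. With a further step of this class in hand, the reaction energy at ωB97M-V/def2-TZVP is estimated as the one at B3LYP-D3(BJ)/def2-SVP plus 3.6 kcal/mol, allowing 0.8 kcal/mol, as far as that span reaches from the median; such a margin covers the move from one level to the other and says nothing of the error left at the second. On this step: -43.0 kcal/mol plus 3.6 kcal/mol gives -39.4 kcal/mol, where ωB97M-V/def2-TZVP gives -40.1 kcal/mol; the difference, 0.7 kcal/mol, is inside the margin.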